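A: The forecaster's first thought on `C(F)(F)(F)c1nnc2CN(CCn21)C(=O)C[C@@H](CN1CCCCC1=O)N[C:8]([O:6][C:4]([CH3:1])(C)C)=[O:9]>>C[C:4](=[CH2:1])C.n1c2n(c(C(F)(F)F)n1)CCN(C(=O)C[C@H](N[C:8](=[O:6])[OH:9])CN1C(=O)CCCC1)C2` was that everything should happen in one cyclic movement.

B: Read left to right, the step is a loss of isobutene from a tert-butyl carbamate. Which atoms would do the work?

A: The forecaster reasoned that the carbonyl oxygen O9 would reach back and take H1 from a methyl group while C4-O6 would break.

B: Would those two changes keep pace?

A: The forecaster expected a strongly asynchronous and polar transition state. It reasoned that the tertiary centre C4 would stabilise positive charge very well. C4-O6 should be far advanced, and the structure should come close to a tert-butyl cation paired with a carbamate anion. That ion-pair character should show up as a strongly stretched C4-O6 bond.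

B: And the hydrogen?

A: The proton should move late, once the carbonyl oxygen had become basic. C1-H1 was therefore expected to be stretched only moderately.

B: How high did it think the barrier would be?

A: The forecaster thought the nitrogen lone pair would feed the carbonyl and make O9 more basic. It also thought this group should react somewhat more easily than a plain alkyl ester. In the gas phase nothing would stabilise the charge separation, so the barrier should stay high. The free energy correction should lower it only slightly, because the cyclic transition state should freeze only a few rotors while the loosened carbon-oxygen bond should give back some entropy.

B: Then to the calculation. What is its footing?

A: From here on, barriers start from the reactant-side minimum, as gas-phase free energy (low modes treated after Grimme, at 298 K and 1 atm). The neural network potential OrbMol v2 yielded both energies and geometries. The potential aims to copy ωB97M-V in def2-TZVPD. A small network taught on like steps at the potential's target DFT level adjusted the electronic energies and left the geometries unchanged.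

B: How high is the step?

A: The calculation arrives at a 35.6 kcal/mol barrier. The blind guess of 37.0 kcal/mol for the barrier lies 1.4 kcal/mol over the calculated value. A single starting conformer stands behind the barrier.

B: And the balance between the two sides?

A: The step carries a 12.5 kcal/mol reaction energy, between the minima at either end, where the products stay together as one complex.

B: Now the bond to O6.

A: The optimised structures set C4-O6 measuring 1.47 Å at the reactant end beside C4-O6 at 2.25 Å in the transition structure. The guess of 2.30 Å for C4-O6 is 0.05 Å longer than the calculated value.

B: What do the bond orders say around C4 and C8?

A: For these, GFN2-xTB gave the bond orders, of Wiberg's kind. Around C4 stand a C4-O6 bond order of 0.16 at the transition state and a C4-C1 bond order of 1.37. Across the carbamate unit come an O6-C8 bond order of 1.45 and a C8-O9 bond order of 1.29.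

B: What happens at the oxygen that receives H1?

A: The new bond shows an O9-H1 bond order of 0.29 and O9-H1 measuring 1.40 Å in the transition state. Beside them stands O9-H1 measuring 0.98 Å at the path's product end.

B: And the bond that gives up H1?

A: The computed saddle point has a C1-H1 bond order of 0.53 in the transition structure. The lengths to compare are C1-H1 measuring 1.09 Å in the path's first minimum and C1-H1 measuring 1.26 Å at the transition state. The forecast of 1.30 Å for C1-H1 is 0.04 Å longer than the calculated value. The thermal terms were taken from the uncorrected potential.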